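`O=[C:3]1[CH2:4][C@H:6](c2ccoc2)[O:2]1`

C6 of the four-membered lactone ring is a stereocentre that carries one hydrogen and a furan ring, joined through a beta carbon of the furan; its ring neighbour C4 is a methylene carbon, and C3, the carbonyl carbon, is bonded to the ring oxygen O2: `O=[C:3]1[CH2:4][C@H:6](c2ccoc2)[O:2]1>>O=[C:3]=[CH2:4].c1cc([CH:6]=[O:2])co1`. The step drawn here, read from left to right, is a [2+2] cycloreversion of a beta-lactone to a ketene and a carbonyl compound. One molecule gives two in this step. The C4-C6 bond breaks and the O2-C3 bond breaks, and these two cuts divide the ring into a fragment of C3 and C4 and a fragment of C6 and O2. In the first fragment, C4-C3 rises to a double bond; the product is the parent ketene, with a methylene end at C4 and the carbonyl oxygen on C3. In the second fragment, C6-O2 rises to a double bond; the product is an aldehyde, and C6 is its formyl carbon, attached to the beta carbon of the furan. The aldehyde has no stereocentre.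

Every barrier is taken from the reactant at its lowest located minimum; the barriers told here are electronic energies, all at B3LYP-D3(BJ)/def2-SVP; no structure was relaxed in a solvent model: each such model acts on the gas-phase geometries as they are. This step has a barrier of 45.3 kcal/mol in a conductor-like polarizable continuum model of acetonitrile and one of 46.1 kcal/mol in the SMD (solvation model based on density) continuum model of acetonitrile; that makes a shift of +0.8 kcal/mol. Taking the 167 counted steps of the class together, the barrier shifts by a median of +0.5 kcal/mol, in eight of ten steps by +0.3 kcal/mol to +0.8 kcal/mol; this step is one of the counted; it lies at the upper edge of that span. When a further step of the class is taken up, the barrier in the conductor-like model of acetonitrile plus 0.5 kcal/mol serves as the estimate of the one in the SMD model of acetonitrile, the margin being 0.3 kcal/mol (so far does the span reach from its median); the margin is as wide as the shift scatters in the class and says nothing of a model's accuracy; at 0.3 kcal/mol the margin is over half of the median's 0.5 kcal/mol: the rule says which way the barrier shifts rather than how far. For the step at hand, 45.3 kcal/mol plus 0.5 kcal/mol gives 45.8 kcal/mol; the barrier computed in the SMD model of acetonitrile is 46.1 kcal/mol; the two lie 0.3 kcal/mol apart, inside the margin; had nothing been added, 0.8 kcal/mol would lie between the two. On the same geometries the more reliable ωB97M-V/def2-TZVP puts this step's gas-phase barrier 7.1 kcal/mol higher than B3LYP-D3(BJ)/def2-SVP does.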